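`O=[c:9]1[o:3][n:1][c:6](-[c:7]2c(F)c(F)c(F)c(F)c2F)[o:2]1>>O=[C:9]=[O:3].Fc1c(F)c(F)[c:7]([N:1]=[C:6]=[O:2])c(F)c1F`

`O=[c:9]1[o:3][n:1][c:6](-[c:7]2ccccn2)[o:2]1>>O=[C:9]=[O:3].c1cc[c:7]([N:1]=[C:6]=[O:2])nc1`

Each of the two reactions drawn here, read from left to right, is a loss of carbon dioxide from a dioxazolone to an isocyanate (the Lossen type).

The single change between the two structures is the group on C6: a pentafluorophenyl ring in the pentafluorophenyl member and a 2-pyridyl ring in the 2-pyridyl member. The rest of each reactant is the same five-membered ring, in which C9 carries an exocyclic carbonyl oxygen and is bonded to O3 and O2, O3 is bonded to N1, N1 to C6, and C6 to O2. In the pentafluorophenyl member, C7 is a benzene ring carbon and each of the other five ring carbons bears a fluorine. In the 2-pyridyl member, C7 is the pyridine carbon bonded to the ring nitrogen, and the other four ring carbons bear hydrogen. The same bonds change in both reactions. Three bonds break: C7-C6, N1-O3 and C9-O2. One bond forms: C7-N1. C6-O2 rises to a double bond, and O3-C9 rises to a double bond. The changed group stands on C6, an atom that loses a bond, and its own atom C7 is a reacting atom that loses one bond and gains another. The ring nitrogen of the 2-pyridyl member stands next to C7, as do two of the fluorines of the pentafluorophenyl member. The products of each reaction are carbon dioxide, built from C9, O3 and the exocyclic oxygen, and an isocyanate in which C7 carries the chain of N1, C6 and O2.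

The numbers compared are electronic energies at B3LYP-D3(BJ)/def2-SVP; one set of geometries, from the gas phase, serves both media; a gap is called only where it is larger than 1.0 kcal/mol; a barrier means, for both members, the height above the reactant at its lowest located minimum.

In the gas phase the barrier is 37.5 kcal/mol for the pentafluorophenyl member and 41.5 kcal/mol for the 2-pyridyl member: the two lie 4.0 kcal/mol apart, and the pentafluorophenyl member has the lower barrier.

The pentafluorophenyl member's barrier stands at 38.3 kcal/mol and the 2-pyridyl member's at 41.3 kcal/mol in a conductor-like polarizable continuum model of toluene, a gap of 3.0 kcal/mol with the pentafluorophenyl member as the lower.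

From the gas phase to the conductor-like model of toluene the pentafluorophenyl member's barrier moves by +0.8 kcal/mol and the 2-pyridyl member's by -0.2 kcal/mol: the gap (the 2-pyridyl member's barrier less the pentafluorophenyl member's) goes from +4.0 kcal/mol to +3.0 kcal/mol and so moves by 1.0 kcal/mol.

For the 269 pairs counted in this class, which 190 reactions make up, a barrier's move has a median size of 0.4 kcal/mol, a gap's move one of 0.2 kcal/mol, and eight of ten gaps move by no more than 0.5 kcal/mol; 63 of the pairs have a gap that is called in the gas phase: in the conductor-like model of toluene the order is kept in 54 of these, turned round in none and too close to call in 9; this pair is among those counted.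

When a further pair of the class is taken up, carry the gap over from the gas phase to the conductor-like model of toluene unchanged and allow 0.5 kcal/mol, which covers eight cases of ten; the barriers themselves move at least twice as far: 0.4 kcal/mol in the median against 0.2 kcal/mol; the 0.5 kcal/mol comes from the spread of the gaps' moves and says nothing of the error of the continuum model.

For this pair the gap's move is 1.0 kcal/mol: beyond the 0.5 kcal/mol that covers eight cases of ten; the pair's order holds: the pentafluorophenyl member has the lower barrier in the gas phase and in the conductor-like model of toluene.

How often such an estimate holds was counted on some computed cases of the class; for further cases it may hold less often.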